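What does this step do to its atoms, bond by bond, and what should I allow for on its barrier?

Start with what is drawn, and look at which groups sit on the reacting atoms: `C=C[C:7](C(=O)OC)=[N+:2]=[N-:9].C[C:6]#[C:5]Br>>C=C[C@@:7]1(C(=O)OC)[N:2]=[N:9][C:6](C)=[C:5]1Br`. The step drawn here, read from left to right, is a 1,3-dipolar cycloaddition of a diazo compound to an alkyne.

Take the diazo compound. Its carbon, C7, carries two groups beside the nitrogen: a vinyl group and a methyl ester group, the ester joined to C7 through its carbonyl carbon. C7 is double-bonded to N2, the central nitrogen, which bears a formal positive charge. N2 is double-bonded in turn to N9, the terminal nitrogen, which bears a formal negative charge. C7, N2 and N9 make up one chain, and the two ends of that chain, C7 and N9, are the atoms that meet the alkyne.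

Now the alkyne. C5 and C6 are joined by a triple bond. C5 carries a bromine atom and C6 carries a methyl group, and neither of these carbons bears a hydrogen.

Two bonds form: C7-C5 joins the diazo carbon to the bromine-bearing carbon, and N9-C6 joins the terminal nitrogen to the methyl-bearing carbon. C7-N2 drops to a single bond, and C5-C6 drops to a double bond. N2-N9 is drawn as a double bond on both sides of the arrow. What is new in the product is a ring of five atoms that holds both nitrogens, and it carries no formal charges. C7 now bears four different groups and is drawn as a stereocentre: the vinyl group, the ester group, N2 and C5.

Counted from the separated molecules: electronic energies, gas phase, geometries from B3LYP-D3(BJ)/def2-SVP throughout. From B3LYP-D3(BJ)/def2-SVP to B3LYP-D3(BJ)/def2-TZVP this step's barrier goes from 16.3 kcal/mol to 19.2 kcal/mol: by +2.9 kcal/mol. Eight of ten of the 226 steps of its class computed alike show a move between +1.8 kcal/mol and +4.6 kcal/mol, with a median of +2.8 kcal/mol: this step lies inside that span. For a next step of this class computed alike: add the class's median to the barrier at B3LYP-D3(BJ)/def2-SVP and allow for 1.8 kcal/mol: so near the sum came to the barrier at B3LYP-D3(BJ)/def2-TZVP in eight of ten or more of these steps. This step's own sum, 19.1 kcal/mol, misses its barrier at B3LYP-D3(BJ)/def2-TZVP by 0.1 kcal/mol: within the allowance.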